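`C[C:8]1(C)[NH:6][C:1](O)(O)[CH2:3]1`

Two hydroxyl groups stand on C1 of `C[C:8]1(C)[CH2:3][C:1](O)(O)[NH:6]1` and two methyl groups on C8, and neither of these carbons carries a hydrogen. Their ring neighbours are C3, a methylene carbon, and N6, which bears one hydrogen. The reaction as drawn is `C[C:8]1(C)[NH:6][C:1](O)(O)[CH2:3]1>>O[C:1](O)=[CH2:3].C[C:8](C)=[NH:6]`. A carbon-carbon bond breaks, a carbon-nitrogen bond breaks, a carbon-carbon single bond becomes a double bond and a carbon-nitrogen single bond becomes a double bond: this pattern the step shares with the other members of its class, steps that start from one molecule, all from two public data sets, all recomputed at one level. Of a structure only the changing bonds, and which of them have an atom in common, decide on membership; 9 non-hydrogen atoms is the largest member's size.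

How are these atoms joined? The ring runs from C1 to C3, on to C8, on to N6 and back to C1, with every bond in it drawn single. The reactant is one neutral molecule, and the two products are neutral as well.

Which ring bonds are lost? C8-C3 breaks and C1-N6 breaks. These two bonds share no atom, so the ring is cut into two fragments, one holding C1 and C3, the other holding C8 and N6.

What is new in the fragments? C1-C3 rises to a double bond and C8-N6 rises to a double bond. `[CH2:3]=[C:1](O)O` carries both hydroxyl groups on C1 of its new double bond, and C3 is its methylene end. `C[C:8](C)=[NH:6]` is an imine, with both methyl groups on C8 and the hydrogen on N6.

Where do the reacting atoms stand at the saddle point? C1, C3, C8 and N6 form a ring of four atoms there.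

One level throughout, B3LYP-D3(BJ)/def2-SVP, geometries and harmonic frequencies included; 298.15 K, an ideal gas at 1 atm; in this class one molecule passes through the saddle point; each barrier is taken from the minimum at the reactant end of the path. Three terms lead from the electronic barrier to the free energy of activation: zero-point energy, thermal enthalpy, and minus the temperature times the entropy, each as a change. In electronic energy the barrier is 65.3 kcal/mol, in free energy 61.7 kcal/mol: this step's correction comes to -3.6 kcal/mol. By itself the entropy term is -0.7 kcal/mol: on one molecule's way to the saddle point, translation and nearly all rotation stay as they were. Among 77 steps of this class the correction runs from -4.7 kcal/mol to -2.2 kcal/mol in four cases of five, with -3.5 kcal/mol as its median; the step told here lies inside that range. A margin of 1.3 kcal/mol around the electronic barrier less 3.5 kcal/mol took in at least four in five of these steps: keep it for a further step. Tried on this step: 65.3 kcal/mol with 3.5 kcal/mol taken off comes to 61.8 kcal/mol; the calculation gives 61.7 kcal/mol: 0.1 kcal/mol off, inside the margin.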